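`[N-:7]=[N+:8]=[O:5].CC(=O)N(C)C[C:3]#[CH:2]`

Bonds to make: O5-C3 and N7-C2, with no bond drawn as broken, in `[N-:7]=[N+:8]=[O:5].CC(=O)N(C)C[C:3]#[CH:2]>>CC(=O)N(C)C[c:3]1[o:5][n:8][n:7][cH:2]1`.

As drawn, from left to right, this step is a 1,3-dipolar cycloaddition of nitrous oxide to an alkyne.

Nitrous oxide, `[N-:7]=[N+:8]=[O:5]`, is a chain of three atoms with N8 in the middle, N7 at one end and O5 at the other. N8-N7 and O5-N8 are both drawn double, with a formal minus on N7 and a formal plus on N8. The alkyne, `[CH:2]#[C:3]CN(C)C(C)=O`, is terminal: C2 carries a hydrogen and C3 carries a methylene group. That methylene is attached to a tertiary amide nitrogen, which also bears a methyl group and an acetyl group. O5-N8 drops to a single bond. C3-C2, drawn triple in the alkyne, ends up as a bond of the new ring. That ring, in `CC(=O)N(C)C[c:3]1[cH:2][n:7][n:8][o:5]1`, is an oxadiazole of five atoms: C3 bears O5 and the methylene arm, C2 bears N7 and its hydrogen, and the formal charges are gone.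

Both barriers start from the separated molecules; B3LYP-D3(BJ)/def2-SVP, gas phase, is the level of geometries, harmonic frequencies and energies alike; in this class two molecules meet at the saddle point. The zero-point energy is the vibrational energy left at absolute zero; the saddle point's share less the starting point's is added to the electronic barrier. With zero-point energy the barrier of this step reads 22.4 kcal/mol, in electronic energy 21.8 kcal/mol: they differ by the correction, +0.6 kcal/mol. Four in five of 119 counted steps of the class show a correction from +0.5 kcal/mol to +0.7 kcal/mol, median +0.6 kcal/mol; this step's correction lies inside that range. The rule to carry over: electronic barrier plus 0.6 kcal/mol gives the barrier with zero-point energy, within 0.1 kcal/mol for at least four in five counted steps. 21.8 kcal/mol plus 0.6 kcal/mol makes 22.4 kcal/mol; computed: 22.4 kcal/mol; the gap, 0.0 kcal/mol, lies inside the margin.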